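`C[C:6]#[CH:3].C1CC([S:9][OH:8])C1`

Two bonds have to be made, C3-H8 and C6-S9, and one has to be broken, O8-H8, in the reaction `C[C:6]#[CH:3].C1CC([S:9][OH:8])C1>>C[C:6](=[CH2:3])[S@:9](C1CCC1)=[O:8]`. As drawn, from left to right, this step is a syn addition of a sulfenic acid to an alkyne over five centres, giving the vinyl sulfoxide.

The two partners bring these atoms from different places. In the three-carbon alkyne, C3 is the terminal carbon and carries one hydrogen, C6 is the inner carbon and carries the methyl group, and C3-C6 is drawn as a triple bond. In the other partner, S9 is bonded to a carbon of the four-membered ring and to O8, and O8 carries H8. On the right of the arrow, the former H8 is bonded to C3, S9 has three neighbours (the ring carbon, C6 and O8), O8-S9 has gone from a single to a double bond, and C3-C6 is drawn as a double bond. The four-membered ring stands unchanged on both sides as drawn. Both alkyne carbons therefore receive a new partner, and each new partner comes from a different atom of the second molecule.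

The terms for reading the path have to be fixed at this stage. The level is B3LYP-D3(BJ)/def2-SVP in the gas phase, the energies are given in electronic energy and a barrier is counted from the complex of the two partners, unless something else is named. Bond orders are Wiberg bond orders in the IAO basis and charges are IAO charges.

The atoms to look at along the path are H8, which has to pass from O8 to C3, and S9, which has to reach C6. In the calculation, the point at 4% of the stretch of the path in which the bonds change has an electronic energy at B3LYP-D3(BJ)/def2-SVP in the gas phase of 7.0 kcal/mol above the complex of the two partners, with 1.87 Å for C3-H8 (bond order 0.07), 2.78 Å for C6-S9 (0.06), 0.99 Å for O8-H8 (0.79).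

Two of the changing bonds share H8, and the open matter for them is one of sequence. Do O8-H8 and C3-H8 change together, or does one come after the other? Along the path O8-H8 and C3-H8 change together. Along the path the bonds change in one stage.

Attention turns next to the saddle point between the two ends of the path. Where does the transition state lie? The transition state comes at 48% of the stretch of the path in which the bonds change, and judged by how far the bond changes have come, the transition state is early. The climb to it comes out as a 16.4 kcal/mol barrier at B3LYP-D3(BJ)/def2-SVP in the gas phase, in electronic energy, above the complex of the two partners, and beside it stands a 20.1 kcal/mol barrier at ωB97M-V/def2-TZVP//B3LYP-D3(BJ)/def2-SVP in the gas phase, in electronic energy, above the complex of the two partners.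

How do O8-H8 and C3-H8 compare at this saddle point? O8-H8 and C3-H8 are about equally far along at the transition state. The atoms to read there are C3, C6, O8 and S9. The point at 48% of the stretch of the path in which the bonds change has an electronic energy at B3LYP-D3(BJ)/def2-SVP in the gas phase of 16.4 kcal/mol above the complex of the two partners, with 1.45 Å for C3-H8 (bond order 0.37), 2.39 Å for C6-S9 (0.37), 1.16 Å for O8-H8 (0.51).

The point at 48% of that stretch is not the path's end: its energy stands 34.6 kcal/mol above the minimum at the product end of the path. The step as a whole has a reaction energy of -18.2 kcal/mol at B3LYP-D3(BJ)/def2-SVP in the gas phase, in electronic energy, between the minima at the two ends of the path.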